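Bonds to make and break in `C[C:7](/[CH:5]=[N:1]/c1cccc([N+](=O)[O-])c1)=[N+:6]=[N-:4]>>C[c:7]1[cH:5][n:1](-c2cccc([N+](=O)[O-])c2)[n:4][n:6]1`: N1-N4 forms, and no bond is drawn as breaking. As drawn, from left to right, this step is a ring closure of an alpha-diazoimine to a 1,2,3-triazole.

Note to self, reading the reactant atom by atom: it has an open chain N1, C5, C7, N6, N4, and its only ring is the phenyl ring on N1. N1 is the imine nitrogen, double-bonded to C5, and it bears that phenyl ring, which has a nitro group meta to N1. C5 carries one hydrogen and a single bond to C7. C7 carries the methyl group and a double bond to N6, the middle nitrogen of the diazo group. N6 has the formal plus charge. N4 is the terminal nitrogen, with the formal minus charge and N6 as its one neighbour, and N6-N4 is drawn as a double bond. The two chain ends, then, are the imine nitrogen and the terminal diazo nitrogen.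

In the product `C[c:7]1[cH:5][n:1](-c2cccc([N+](=O)[O-])c2)[n:4][n:6]1`, the new link between those ends closes a five-membered ring of N1, N4, N6, C7 and C5, and the molecule now has two rings. C5-C7 rises to a double bond, and N1-C5 and C7-N6 each drop to a single bond. N1 now has three neighbours: C5, N4 and the phenyl ring. N6 and N4 have lost their formal charges.

In this class one molecule passes through the saddle point; level, geometries and harmonic frequencies: B3LYP-D3(BJ)/def2-SVP, gas phase; both barriers count from the minimum at the reactant end of the path. At absolute zero the vibrations still hold energy, the zero-point energy; its change up to the saddle point corrects the electronic barrier. With zero-point energy the barrier of this step reads 6.8 kcal/mol, in electronic energy 7.0 kcal/mol: they differ by the correction, -0.2 kcal/mol. -0.2 kcal/mol is the median correction over 38 of the class's steps, and -0.3 kcal/mol to -0.1 kcal/mol holds four in five of them; the step told here lies inside that range. For a further step of the class: its electronic barrier less 0.2 kcal/mol, margin 0.1 kcal/mol: enough in at least four of five counted steps. For this step the median correction gives 6.8 kcal/mol, the computed barrier 6.8 kcal/mol: a gap of 0.0 kcal/mol, inside the margin.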